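The ring of atoms in which the bonds change can be read from the reaction as drawn: `C[Si](C)(C)C/[CH:8]=[CH:4]/[CH:6]=[CH2:7].N#C[C:3]#[CH:2]>>C[Si](C)(C)C[C@@H:8]1[CH:4]=[CH:6][CH2:7][C:3](C#N)=[CH:2]1`. At the saddle point the reacting atoms form a ring of six atoms: C7, C6, C4, C8, C2 and C3. On the open-chain partner, C8 carries the trimethylsilylmethyl group and C7 is the methylene end, while on the alkyne C3 carries the cyano group and C2 carries a hydrogen. C7-C3 forms, and C8-C2 forms as well. In the same step C7-C6 drops to a single bond, C4-C8 drops to a single bond, and C6-C4 rises to a double bond. C3-C2 is a triple bond on the left of the drawing and a double bond on the right. As drawn, from left to right, this step is a Diels-Alder reaction with an alkyne as the dienophile.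

The saddle point and the minima on both sides were optimised at B3LYP-D3(BJ)/def2-SVP. Every other level in this discussion is a single point on those geometries. Three questions are open. How high is the barrier at the level of the geometries themselves? What do the other levels give on the same structures? And how far does each of them differ from that first value?

Unless something else is named, barriers are counted from the separated molecules and given in electronic energy, in the gas phase, at B3LYP-D3(BJ)/def2-SVP. For the level of the geometries, the calculation finds a barrier of 12.7 kcal/mol at B3LYP-D3(BJ)/def2-SVP in the gas phase, in electronic energy, above the separated molecules. The first single point keeps the basis set and leaves out the dispersion term, and it yields a barrier of 21.1 kcal/mol at B3LYP/def2-SVP//B3LYP-D3(BJ)/def2-SVP in the gas phase, in electronic energy, above the separated molecules. The second restores the dispersion term on another basis set, with a barrier of 15.0 kcal/mol at B3LYP-D3(BJ)/def2-TZVP//B3LYP-D3(BJ)/def2-SVP in the gas phase, in electronic energy, above the separated molecules as its result. A different functional on a different basis set then gives a barrier of 15.3 kcal/mol at M06-2X/6-31G(d)//B3LYP-D3(BJ)/def2-SVP in the gas phase, in electronic energy, above the separated molecules. One further functional comes with two basis sets, and these single points come to a barrier of 18.0 kcal/mol at ωB97X-D/6-311+G(d,p)//B3LYP-D3(BJ)/def2-SVP in the gas phase, in electronic energy, above the separated molecules and a barrier of 18.9 kcal/mol at ωB97X-D/def2-TZVP//B3LYP-D3(BJ)/def2-SVP in the gas phase, in electronic energy, above the separated molecules.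

The other end of the path can be taken in the same sequence. The geometries' own level assigns the step a -64.7 kcal/mol reaction energy at B3LYP-D3(BJ)/def2-SVP in the gas phase, in electronic energy, between the separate, relaxed molecules of the two sides. Next to it stand a -54.4 kcal/mol reaction energy at B3LYP/def2-SVP//B3LYP-D3(BJ)/def2-SVP in the gas phase, in electronic energy, between the separate, relaxed molecules of the two sides and a -57.8 kcal/mol reaction energy at B3LYP-D3(BJ)/def2-TZVP//B3LYP-D3(BJ)/def2-SVP in the gas phase, in electronic energy, between the separate, relaxed molecules of the two sides. The remaining single points supply a -68.1 kcal/mol reaction energy at M06-2X/6-31G(d)//B3LYP-D3(BJ)/def2-SVP in the gas phase, in electronic energy, between the separate, relaxed molecules of the two sides, then a -66.5 kcal/mol reaction energy at ωB97X-D/6-311+G(d,p)//B3LYP-D3(BJ)/def2-SVP in the gas phase, in electronic energy, between the separate, relaxed molecules of the two sides and a -65.3 kcal/mol reaction energy at ωB97X-D/def2-TZVP//B3LYP-D3(BJ)/def2-SVP in the gas phase, in electronic energy, between the separate, relaxed molecules of the two sides.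

That leaves the third question, which concerns the barrier alone. For the term that separates the first two levels, at B3LYP-D3(BJ)/def2-SVP, in electronic energy, the D3(BJ) dispersion term lowers the barrier, counted from the separated molecules, by 8.4 kcal/mol. Turning to the basis set, in electronic energy in the gas phase, the change from B3LYP-D3(BJ)/def2-SVP to B3LYP-D3(BJ)/def2-TZVP//B3LYP-D3(BJ)/def2-SVP raises the barrier, counted from the separated molecules, by 2.3 kcal/mol. With the next functional, in electronic energy in the gas phase, the change from B3LYP-D3(BJ)/def2-SVP to M06-2X/6-31G(d)//B3LYP-D3(BJ)/def2-SVP raises the barrier, counted from the separated molecules, by 2.6 kcal/mol. For the first of the two remaining single points, in electronic energy in the gas phase, the change from B3LYP-D3(BJ)/def2-SVP to ωB97X-D/6-311+G(d,p)//B3LYP-D3(BJ)/def2-SVP raises the barrier, counted from the separated molecules, by 5.3 kcal/mol. And for the second of them, in electronic energy in the gas phase, the change from B3LYP-D3(BJ)/def2-SVP to ωB97X-D/def2-TZVP//B3LYP-D3(BJ)/def2-SVP raises the barrier, counted from the separated molecules, by 6.2 kcal/mol.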